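Notes to self, this one reaction: `c1cc([C:7]#[N+:6][S-:5])ccc1C1CC1.Cl[C:3]#[CH:1]>>Cl[c:3]1[c:7](-c2ccc(C3CC3)cc2)[n:6][s:5][cH:1]1`. Reading the drawing, C7 carries a benzene ring, and that ring has a cyclopropyl group at the position para to C7. N6 sits between C7 and S5 and has no group of its own. S5 is the end of the chain, with a formal minus charge against the formal plus on N6, and C7-N6 is drawn as a triple bond. The other molecule is chloroethyne, two carbons joined by the triple bond C3-C1, with chlorine on C3 and hydrogen on C1. Each molecule brings two reacting ends: C7 and S5 on one side, C3 and C1 on the other. Two bonds form: C7-C3 joins the aryl-bearing carbon to the chlorine-bearing carbon, and S5-C1 joins sulfur to the hydrogen-bearing carbon. The drawing breaks no bond, and the formal charges on N6 and S5 are gone. C7-N6 and C3-C1 are ring bonds in the product. What is new there is a five-membered ring of three carbons, one nitrogen and one sulfur. C7 now bears the aryl group as a ring atom, C3 bears chlorine, and S5 has N6 and C1 as its neighbours.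

The numbers of 37 reactions of our own computing, each, as drawn, a 1,3-dipolar cycloaddition of a nitrile sulfide to an alkyne, stand together on a card (a summary in numbers, counted over reactions of one class) of this reaction's class; these reactions all pair a nitrile sulfide with a terminal alkyne; the card takes, of each reaction, the path that bonds the substituted carbon of the alkyne to the carbon end of the dipole. At ωB97M-V/def2-TZVP//B3LYP-D3(BJ)/def2-SVP in the gas phase, all energies are electronic; a barrier counts from the separated molecules. From 10.7 kcal/mol to 12.5 kcal/mol run the middle eight tenths of the card's barriers; the median of all is 11.8 kcal/mol. On its own members, one left out at a time, the card's estimate errs by 0.6 kcal/mol on the mean and stays within two kcal/mol for 100% of them. Without this reaction in the count the card's median, its estimate, is 11.8 kcal/mol. 12.5 kcal/mol is the barrier from this reaction's own calculation. This reaction's barrier falls at the upper edge of the span of eight of ten of the card's barriers, within 0.1 kcal/mol of that end. The estimate stands 0.7 kcal/mol too low, which is about as large as the 0.6 kcal/mol that the card errs by on the mean. At the saddle point, for C7-C3 eight of ten of the card's reactions have 2.38 Å to 2.40 Å, the card estimates 2.38 Å, and the calculation gives 2.38 Å; for S5-C1 eight of ten of the card's reactions have 2.66 Å to 2.68 Å, the card estimates 2.67 Å, and the calculation gives 2.66 Å.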